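Start with the groups around the reacting atoms in `C[c:2]1[cH:9][cH:3]c(=O)o[cH:6]1.O=[N+]([O-])c1ccc([C:7]#[CH:5])cc1>>C[C:2]1=[CH:9][C@H:3]2C(=O)O[C@@H:6]1[C:7](c1ccc([N+](=O)[O-])cc1)=[CH:5]2`. On the pyrone ring, C3 sits next to the lactone carbonyl carbon and C6 sits next to the ring oxygen. The methyl group stands on C2, which is bonded to C6 and C9, and C9 is bonded to C3. On the alkyne, C7 carries the nitrophenyl ring and C5 carries only a hydrogen. Two new bonds must form, C3-C5 and C6-C7, while C5-C7 drops from a triple to a double bond and C2-C9 rises to a double bond in the bridged lactone.

The step drawn here, read from left to right, is a Diels-Alder reaction of a 2-pyrone with an alkyne.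

The forecaster reasoned that the pyrone ring would have to give up some delocalization. The forecaster expected the alkyne to be a sluggish partner that would have to bend to take on two bonds. The nitrophenyl group should help by pulling electron density out of the triple bond, and the methyl group should give a small help as well. The forecaster concluded that the barrier should stand above that of a simple diene with an activated alkene. The forecaster reasoned that swapping a triple bond and two double bonds for two new single bonds plus two double bonds should pay well. It expected that gain to be offset by the lost delocalization, by the bridged skeleton and by broken conjugation between the aryl ring and the alkyne, though it was mistaken on this last point, since the aryl ring stays conjugated with the C5-C7 double bond in the product. It concluded that the step should run downhill with that gain cut back.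

Energies are given in electronic energy at ωB97M-V/def2-TZVP//B3LYP-D3(BJ)/def2-SVP in the gas phase, unless something else is named, and a barrier is counted from the separated molecules.

How high is the climb? The step faces a 22.6 kcal/mol barrier in electronic energy above the separated molecules at ωB97M-V/def2-TZVP//B3LYP-D3(BJ)/def2-SVP in the gas phase. The blind forecast of 27.0 kcal/mol for the barrier in electronic energy above the separated molecules at ωB97M-V/def2-TZVP//B3LYP-D3(BJ)/def2-SVP in the gas phase came out 4.4 kcal/mol too high.

Zero-point energy comes next, and the step then shows a 23.1 kcal/mol barrier in electronic energy with zero-point energy above the separated molecules at ωB97M-V/def2-TZVP//B3LYP-D3(BJ)/def2-SVP in the gas phase. Enthalpy gives a 22.9 kcal/mol barrier in enthalpy above the separated molecules at ωB97M-V/def2-TZVP//B3LYP-D3(BJ)/def2-SVP in the gas phase. In harmonic free energy the step shows a 34.8 kcal/mol barrier in free energy (harmonic, 1 atm) above the separated molecules at ωB97M-V/def2-TZVP//B3LYP-D3(BJ)/def2-SVP in the gas phase. With the standard state changed, the same saddle point shows a 33.0 kcal/mol barrier in free energy (harmonic, 1 M) above the separated molecules at ωB97M-V/def2-TZVP//B3LYP-D3(BJ)/def2-SVP in the gas phase. The treatment of low modes after Grimme places each vibration's entropy between that of a harmonic oscillator and that of a free rotor, closer to the rotor the softer the vibration, while zero-point energy and enthalpy stay harmonic. Treated that way, the step shows a 36.5 kcal/mol barrier in free energy (low modes after Grimme, 1 atm) above the separated molecules at ωB97M-V/def2-TZVP//B3LYP-D3(BJ)/def2-SVP in the gas phase. The other standard state gives a 34.6 kcal/mol barrier in free energy (low modes after Grimme, 1 M) above the separated molecules at ωB97M-V/def2-TZVP//B3LYP-D3(BJ)/def2-SVP in the gas phase.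

Now the geometries stay put and the method changes. With the saddle point and the minima on both sides kept as optimised at B3LYP-D3(BJ)/def2-SVP, the barrier in electronic energy above the separated molecules in the gas phase comes to 17.7 kcal/mol at B3LYP-D3(BJ)/def2-SVP, 20.9 kcal/mol at B3LYP-D3(BJ)/def2-TZVP, 20.2 kcal/mol at M06-2X/6-31G(d), 21.4 kcal/mol at ωB97X-D/def2-SVP and 22.6 kcal/mol at ωB97M-V/def2-TZVP. Set against B3LYP-D3(BJ)/def2-SVP, B3LYP-D3(BJ)/def2-TZVP//B3LYP-D3(BJ)/def2-SVP raises the barrier, counted from the separated molecules, by 3.2 kcal/mol, both in electronic energy in the gas phase. Set against B3LYP-D3(BJ)/def2-SVP, M06-2X/6-31G(d)//B3LYP-D3(BJ)/def2-SVP raises the barrier, counted from the separated molecules, by 2.5 kcal/mol, both in electronic energy in the gas phase. Set against B3LYP-D3(BJ)/def2-SVP, ωB97X-D/def2-SVP//B3LYP-D3(BJ)/def2-SVP raises the barrier, counted from the separated molecules, by 3.7 kcal/mol, both in electronic energy in the gas phase.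

Last comes the solvent. Going from the gas phase to a conductor-like polarizable continuum model of toluene at B3LYP-D3(BJ)/def2-SVP, in electronic energy, moves the barrier, counted from the separated molecules, by 0.6 kcal/mol, which counts as about the same. Going from the gas phase to the SMD (solvation model based on density) continuum model of toluene at B3LYP-D3(BJ)/def2-SVP, in electronic energy, moves the barrier, counted from the separated molecules, by 0.7 kcal/mol, which counts as about the same. Going from the gas phase to the SMD (solvation model based on density) continuum model of acetonitrile at B3LYP-D3(BJ)/def2-SVP, in electronic energy, moves the barrier, counted from the separated molecules, by 0.6 kcal/mol, which counts as about the same.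

The path ends at the bridged product. The step reaches a reaction energy of -31.8 kcal/mol in electronic energy between the minima at the two ends of the path at ωB97M-V/def2-TZVP//B3LYP-D3(BJ)/def2-SVP in the gas phase. The same minima show a reaction energy of -26.9 kcal/mol in electronic energy between the minima at the two ends of the path at B3LYP-D3(BJ)/def2-SVP in the gas phase. The separate molecules show a reaction energy of -41.0 kcal/mol in electronic energy between the separate, relaxed molecules of the two sides at ωB97M-V/def2-TZVP//B3LYP-D3(BJ)/def2-SVP in the gas phase. The blind forecast of -21.0 kcal/mol for the reaction energy in electronic energy between the separate, relaxed molecules of the two sides at ωB97M-V/def2-TZVP//B3LYP-D3(BJ)/def2-SVP in the gas phase came out 20.0 kcal/mol too high.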